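`C[C:5](=O)[O-:2].CO[CH2:9][Br:4]`

The forecaster thought at once of a substitution at a saturated carbon. It pictured the acetate oxygen O2 coming in opposite the bromide. It reasoned that O2-C9 would form while C9-Br4 would break in one event. The forecaster judged the methoxy oxygen on C9 to be the decisive feature. Its lone pair was expected to feed the carbon as the bromide leaves, so the carbon should carry positive character at the saddle point. The forecaster inferred that the breaking bond would be stretched beyond that of a simple alkyl bromide. The forecaster reasoned that acetate, with its charge spread out and accommodated by the polar medium, would still stand off at a relatively long distance. A good leaving group and a medium that takes up the departing anion should, the forecaster argued, keep the barrier low for an anionic substitution. The forecaster judged the breaking bond to be displaced toward the product side, while the forming bond was expected to be still long. Weighing these, the forecaster concluded that the transition state would be central.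

What has to be known before any of this can be tested? To begin with, who is who: partner A is `C[C:5](=O)[O-:2]`, which bears O2 and C5, and partner B is `CO[CH2:9][Br:4]`, which bears Br4 and C9. As drawn, O2-C9 forms and C9-Br4 breaks, and nothing else in the skeleton is rearranged.

Is the stationary point a true saddle point, and what does it look like? The optimised structure has a single imaginary frequency of 182i cm-1 and an angle O2-C9-Br4 of 156° at the transition state.

How close has the oxygen come? For orientation, the finished ester has O2-C9 at 1.45 Å at the product end of the path. The saddle point itself shows O2-C9 at 2.52 Å at the transition state. On that distance, the forecast of 2.10 Å for O2-C9 is 0.42 Å shorter than the calculated value.

How stretched is the bond to bromine? The starting complex has C9-Br4 at 2.09 Å at the reactant end of the path, and at the top of the path the calculation finds C9-Br4 at 2.53 Å at the transition state. The forecast of 2.50 Å for C9-Br4 is 0.03 Å shorter than the calculated value and counts as a hit.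

Distances alone do not tell how much bonding has changed, and for that a definition is needed: the bond orders are of Wiberg's kind, in the IAO basis and the charges are IAO charges, at B3LYP-D3(BJ)/ma-def2-SVP (with p functions on hydrogen). On this scale, O2-C9 has covered 11% of the way to its product bond order at the transition state, whereas C9-Br4 has covered 50% of the way to its product bond order. The bromine goes from Br4 with a charge of -0.26 e at the reactant end of the path to Br4 with a charge of -0.67 e at the transition state. Averaging over the pair, the two forming and breaking bonds have made 30% of their change in bond order on average. Where on the path does that place the saddle point? The blind forecast that the transition state would be central does not hold: the saddle point is early.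

How high is the climb, and from where is it counted? The convention comes in here: energies are given in electronic energy at ωB97M-V/def2-TZVP//B3LYP-D3(BJ)/ma-def2-SVP (with p functions on hydrogen) in a conductor-like polarizable continuum model of acetonitrile, unless something else is named, and a barrier is counted from the complex of the two partners; the geometries were optimised in that medium too. The path ends with a reaction energy in electronic energy between the minima at the two ends of the path at ωB97M-V/def2-TZVP//B3LYP-D3(BJ)/ma-def2-SVP (with p functions on hydrogen) in a conductor-like polarizable continuum model of acetonitrile that comes to -25.1 kcal/mol. The climb comes out as a 5.4 kcal/mol barrier in electronic energy above the complex of the two partners at ωB97M-V/def2-TZVP//B3LYP-D3(BJ)/ma-def2-SVP (with p functions on hydrogen) in a conductor-like polarizable continuum model of acetonitrile. As to the height, the blind forecast of 13.0 kcal/mol for the barrier in electronic energy above the complex of the two partners at ωB97M-V/def2-TZVP//B3LYP-D3(BJ)/ma-def2-SVP (with p functions on hydrogen) in a conductor-like polarizable continuum model of acetonitrile lies 7.6 kcal/mol over the calculated value.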